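In `N#CC/[CH:5]=[CH:9]/[CH:4]=[CH:7]/CCCC[CH:8]=[CH2:6]` the cyano group sits on a methylene bonded to C5, so C5, one end of a diene, carries a cyanomethyl group. The diene runs through C5, C9, C4 and C7: two double bonds joined by a single bond, with C9 and C4 bearing hydrogen alone. Its other end, C7, carries a chain of four methylene groups, and that chain ends at C8. C8 is doubly bonded to C6, a terminal methylene with nothing on it but hydrogen. One molecule thus holds both the diene and the alkene, linked by the tether.

Which bonds does the reaction change? As drawn it runs `N#CC/[CH:5]=[CH:9]/[CH:4]=[CH:7]/CCCC[CH:8]=[CH2:6]>>N#CC[C@@H:5]1[CH2:6][C@H:8]2CCCC[C@@H:7]2[CH:4]=[CH:9]1`. C7-C8 forms between the diene end that holds the tether and the inner alkene carbon. C5-C6 forms between the end with the cyanomethyl group and the methylene end. C4-C9, single in the open chain, rises to a double bond. C7-C4, C9-C5 and C8-C6 each drop to a single bond.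

Which rings does that make? C5, C9, C4, C7, C8 and C6 close a six-membered ring that holds one double bond. C7, C8 and the four methylene groups of the tether close a second six-membered ring, and the two rings share C7 and C8. The cyanomethyl group stays on C5, now a ring carbon, and the cyano group takes no part in the bond changes. The product `N#CC[C@H:5]1[CH:9]=[CH:4][C@H:7]2CCCC[C@@H:8]2[CH2:6]1` has stereocentres at C5, C7 and C8.

What does it cost to reach the saddle point of this cycloaddition?

Energies are electronic, at B3LYP-D3(BJ)/def2-SVP; the barrier is counted from the minimum at the reactant end of the path; each number in a solvent rests on single points at the gas-phase geometries and is set against the gas phase; 0.5 kcal/mol or less counts as about the same. The calculation gives the step a barrier of 16.3 kcal/mol in the gas phase. In the conductor-like model acetonitrile leaves the barrier unchanged to the tenth of a kcal/mol and toluene raises it by 0.1 kcal/mol: both count as about the same as in the gas phase. In SMD acetonitrile lowers the barrier by 0.1 kcal/mol and toluene leaves it unchanged to the tenth of a kcal/mol: both count as about the same as in the gas phase. For each solvent the two continuum models, the conductor-like one and SMD, give barriers within 0.5 kcal/mol of each other.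

By charge is meant the IAO charge. The labelled atoms are the carbons C4, C5, C6, C7, C8 and C9 as drawn: C7-C8 and C5-C6 form, C4-C9 rises to a double bond, and C7-C4, C9-C5 and C8-C6 each drop to a single bond. Signs aside, the labelled atoms bear about as much charge at the transition state as at the reactant end of the path. In every 100 steps computed alike whose labelled atoms bear about as much charge, signs aside, at the transition state, acetonitrile in the conductor-like model lowers the barrier in 47, raises it in 18 and leaves it about the same in 35: this step belongs to the 35 with about the same barrier; in SMD acetonitrile leaves this step's barrier about the same.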